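What the forecaster had: the structures, the bonds that change, the level, the medium and what was asked. What it lacked: any number of the calculation.

The step as drawn: `CC/[CH:5]=[S+:2]/[O-:9].FC(F)(F)[C:3]#[C:7]C(F)(F)F>>CC[C@@H:5]1[S:2][O:9][C:7](C(F)(F)F)=[C:3]1C(F)(F)F`. The step drawn here, read from left to right, is a 1,3-dipolar cycloaddition of a sulfine (a thiocarbonyl oxide) to an alkyne. Partner A is `CC/[CH:5]=[S+:2]/[O-:9]`, which bears S2, C5 and O9, and partner B is `FC(F)(F)[C:3]#[C:7]C(F)(F)F`, which bears C3 and C7.

Reading the drawing: in partner A, C5 carries the ethyl group and a double bond to S2, and S2 is joined to O9. S2 bears a formal positive charge and O9 a formal negative one. In partner B, C3 and C7 share the triple bond, and each carries a trifluoromethyl group. On the right stands a five-membered ring of C5, S2, O9, C7 and C3. Two bonds form, C5-C3 and O9-C7. C5-S2 is drawn single in the ring, and C3-C7 is drawn double there.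

Now the forecast. The forecaster reasoned that the carbon end of partner A should be the better donor and the oxygen end the poorer one. It expected the carbon-carbon distance at the saddle point to be the shorter of the two and the carbon-oxygen distance the longer. The forecaster argued that neither new bond should be very short there. The forecaster thought the two trifluoromethyl groups would lower the empty orbitals of the alkyne and speed attack by the carbon end. The forecaster reasoned that a triple bond giving way to a double bond plus two new single bonds should make the step strongly downhill. It concluded that the transition state should be early, with both forming bonds still long. For the height, the forecaster judged the electronic cost of the addition to be moderate. It assumed that bringing two molecules together would add a large entropic term. From those two terms the forecaster inferred a figure for the free-energy barrier.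

Then the calculation. Barriers are counted from the separated molecules; unless something else is named they are given in free energy (low modes after Grimme, 1 atm), in the gas phase, at ωB97M-V/def2-TZVP//B3LYP-D3(BJ)/def2-SVP. How high is the step? In the calculation, on the geometries optimised at B3LYP-D3(BJ)/def2-SVP, the saddle point's and those of the minima on both sides, the barrier in free energy (low modes after Grimme, 1 atm) above the separated molecules in the gas phase comes to 16.6 kcal/mol at B3LYP-D3(BJ)/def2-SVP, 26.6 kcal/mol at B3LYP-D3(BJ)/def2-TZVP, 27.5 kcal/mol at M06-2X/def2-TZVP, 24.4 kcal/mol at ωB97X-D/6-311+G(d,p) and 27.3 kcal/mol at ωB97M-V/def2-TZVP. The blind forecast of 26.0 kcal/mol for the barrier in free energy (low modes after Grimme, 1 atm) above the separated molecules at ωB97M-V/def2-TZVP//B3LYP-D3(BJ)/def2-SVP in the gas phase came out 1.3 kcal/mol too low, which counts as a hit. For the whole step there is a reaction energy of -42.2 kcal/mol in free energy (low modes after Grimme, 1 atm) between the separate, relaxed molecules of the two sides at ωB97M-V/def2-TZVP//B3LYP-D3(BJ)/def2-SVP in the gas phase.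

Now the geometry, where the saddle point carries a single imaginary frequency of 327i cm-1. The optimised structure has C5-C3 at 2.40 Å at the transition state. The forecast of 2.25 Å for C5-C3 came out 0.15 Å too short, which counts as a hit. On the oxygen side the same structure has O9-C7 at 2.01 Å. The forecast of 2.45 Å for O9-C7 came out 0.44 Å too long. The forecast that the carbon-carbon distance would be the shorter one does not hold: the carbon-oxygen distance is shorter.

Last question: how far have the new bonds come? By bond order is meant the Wiberg bond order in the IAO basis, by charge the IAO charge, at B3LYP-D3(BJ)/def2-SVP. The computed values are C5-C3 with a bond order of 0.26 at the transition state and O9-C7 with a bond order of 0.34. The two forming bonds have made 27% of their change in bond order on average. The blind forecast that the transition state would be early holds: this is an early transition state.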